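`N#Cc1cccc(-[c:8]2[n:5][n:10][cH:9][n:2][n:1]2)c1.C[C:4]#[CH:3]>>C[C:4]1=[CH:3][C@@H:9]2[N:10]=[N:5][C@@:8]1(c1cccc(C#N)c1)[N:1]=[N:2]2`

`N#Cc1cccc(-[c:8]2[n:5][n:10][cH:9][n:2][n:1]2)c1.CO[C:4]#[CH:3]>>CO[C:4]1=[CH:3][C@H:9]2[N:10]=[N:5][C@:8]1(c1cccc(C#N)c1)[N:1]=[N:2]2`

The two reactions drawn here belong to one class: read from left to right, each is a Diels-Alder reaction of an azine with an alkyne.

Same in both the methyl member and the methoxy member: the azine is a tetrazine, a six-membered ring of four nitrogens and two carbons, and one of those ring carbons carries a benzene ring with a cyano group meta to the link. By label the ring runs C8, N5, N10, C9, N2, N1 and back to C8. C8 holds the cyanophenyl group and C9 holds a hydrogen. The other partner is a terminal alkyne, C4 triple-bonded to C3, with a hydrogen on C3.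

Two bonds form in each reaction, across the azine ring: C8-C4 forms and C9-C3 forms. No bond breaks as drawn. In the drawing, C8-N1, N2-C9, C8-N5 and N10-C9 each drop to a single bond, N1-N2 and N5-N10 each rise to a double bond, and C4-C3 goes from triple to double.

The one change is the group on C4: a methyl group in the methyl member, which makes the alkyne propyne, and a methoxy group, bound through its oxygen, in the methoxy member. Either way the group sits directly on a reacting atom, one that gains a bond.

Each product is bicyclic, with C8 and C9 as bridgeheads joined by three two-atom bridges: C4-C3, N1-N2 and N5-N10.

The level B3LYP-D3(BJ)/def2-SVP and the gas phase apply to every barrier here; the geometries come from B3LYP-D3(BJ)/def2-SVP for both kinds of energy, the harmonic frequencies from the same level; either member's barrier starts from the separated molecules; a gap is called only where it is larger than 1.0 kcal/mol; the zero-point-corrected energy is the electronic energy plus the zero-point energy of the harmonic vibrations.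

In electronic energy the calculation gives 12.7 kcal/mol for the methyl member and 9.9 kcal/mol for the methoxy member: the methoxy member has the lower barrier, by 2.8 kcal/mol.

The methyl member's barrier stands at 13.7 kcal/mol and the methoxy member's at 10.7 kcal/mol in the zero-point-corrected energy; between the two lies a gap of 3.0 kcal/mol, the methoxy member being the lower.

Between electronic energy and the zero-point-corrected energy the two barriers move by +1.0 kcal/mol (the methyl member) and +0.8 kcal/mol (the methoxy member); the gap, the methoxy member's barrier less the methyl member's, goes from -2.8 kcal/mol to -3.0 kcal/mol: a move of 0.2 kcal/mol.

With 150 pairs of 119 reactions of this class counted, the sizes of the moves have these medians: 1.2 kcal/mol for a barrier, 0.2 kcal/mol for a gap; for eight of ten gaps the move is 0.3 kcal/mol or less; the order that is called in electronic energy, in 74 pairs, stands in the zero-point-corrected energy in 73, is turned round in none and is too close to call in 1; this pair is one of those counted.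

If a further pair of this class is in question, the gap in electronic energy carries over to the zero-point-corrected energy as it is, within 0.3 kcal/mol in eight cases of ten; the barriers themselves move at least twice as far: 1.2 kcal/mol in the median against 0.2 kcal/mol; what is counted is what the change of the kind of energy does to a pair's gap, not the error of the harmonic treatment.

For this pair the gap's move is 0.2 kcal/mol: within the 0.3 kcal/mol that covers eight cases of ten; and the order stands: the lower barrier is the methoxy member's in electronic energy and in the zero-point-corrected energy.

How often such an estimate holds was counted on some computed cases of the class; for further cases it may hold less often.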